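Do the two new bonds of this ring move in step, or does one run ahead of the other?

Here is the step on the board: `[CH:7]#[N+:3][CH2-:1].c1cc(C[C:8]#[CH:4])co1>>c1cc(C[C:8]2=[CH:4][CH:7]=[N:3][CH2:1]2)co1`.

The step drawn here, read from left to right, is a 1,3-dipolar cycloaddition of a nitrile ylide to an alkyne.

Partner A is `[CH:7]#[N+:3][CH2-:1]`, which bears C1, N3 and C7, and partner B is `[CH:4]#[C:8]Cc1ccoc1`, which bears C4 and C8.

Let us read the drawing slowly. In partner A, C1 is a methylene end with the formal negative charge, N3 has the formal positive charge, and C7 bears one hydrogen and is triple-bonded to N3. In partner B, C4 is the alkyne carbon that bears a hydrogen, and C8 carries the methylene link to a furan ring. That ring is drawn alike on both sides of the arrow.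

Two bonds form in the same step: C7-C4 and C1-C8. C4-C8 and N3-C7 are each drawn triple on the left and double on the right. The product holds a five-membered ring with a nitrogen in it.

How close have the reacting carbons come at the saddle point? The optimised structure has lengths of 2.44 Å for C7-C4 and 2.46 Å for C1-C8 at the transition state. For comparison, the finished ring has a C7-C4 distance of 1.47 Å at the product end of the path and a C1-C8 distance of 1.51 Å.

We need one convention on the board now: the bond orders are of Wiberg's kind, in the IAO basis and the charges are IAO charges, at B3LYP-D3(BJ)/def2-SVP. What do the forming bonds carry at the saddle point? There we read a bond order of 0.23 for C7-C4 at the transition state and a bond order of 0.21 for C1-C8. The bonds of the starting molecules deserve a look as well, and the same structure has a bond order of 2.64 for C4-C8 and a bond order of 1.47 for N3-C1.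

Now our opening question. C7-C4 has made 19% of its change in bond order, and C1-C8 has made 21% of its change in bond order. C1-C8 and C7-C4 are about equally far along at the transition state. Along the path C1-C8 and C7-C4 change together, and the path has a single stage.

What does the motion across the saddle look like? The structure has a single imaginary frequency of 411i cm-1. Of the stretching of the two forming bonds in the imaginary mode, C7-C4 makes up 50%.

Where between the two ends of the path does this point lie? The two forming bonds have made 20% of their change in bond order on average at the transition state, and the saddle point is early.

Which partner gives electrons? Partner A has given up 0.08 e of charge at the transition state, and partner B has taken up 0.08 e of charge at the transition state. Do the frontier orbitals single out a direction? The gap from the HOMO of partner A to the LUMO of partner B at B3LYP-D3(BJ)/def2-SVP, 5.9 eV, and the gap from the HOMO of partner B to the LUMO of partner A at B3LYP-D3(BJ)/def2-SVP, 5.9 eV, are about the same.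

Now for the energies. Here the level is ωB97M-V/def2-TZVP//B3LYP-D3(BJ)/def2-SVP in the gas phase, energies are told in free energy (low modes after Grimme, 1 atm) and a barrier is measured from the separated molecules, save where something else is named.

How high is the barrier? The calculation gives a barrier of 22.7 kcal/mol at ωB97M-V/def2-TZVP//B3LYP-D3(BJ)/def2-SVP in the gas phase, in free energy (low modes after Grimme, 1 atm), above the separated molecules.

What does it cost to bend each partner into shape? The electronic distortion energy of partner A at B3LYP-D3(BJ)/def2-SVP in the gas phase, 10.5 kcal/mol, is larger than that of partner B, 6.9 kcal/mol. The 10.5 kcal/mol of electronic energy to distort partner A, the 6.9 kcal/mol of electronic energy to distort partner B and the electronic interaction energy of -9.9 kcal/mol between them add up to the barrier of 7.5 kcal/mol in electronic energy above the separated molecules at B3LYP-D3(BJ)/def2-SVP in the gas phase.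

Where does the step end? In the calculation it closes with a -76.7 kcal/mol reaction energy at ωB97M-V/def2-TZVP//B3LYP-D3(BJ)/def2-SVP in the gas phase, in free energy (low modes after Grimme, 1 atm), between the separate, relaxed molecules of the two sides.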